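Which bonds have to be made and broken in `COC(=O)C[CH-:2][N+:9](C)(C)[CH2:1][CH3:7]>>[CH2:7]=[CH2:1].COC(=O)C[CH2:2][N:9](C)C`? H7-C2 forms, H7-C7 breaks and C1-N9 breaks, while C7-C1, a single bond on the left, rises to a double bond on the right.

The step drawn here, read from left to right, is an alpha',beta elimination of a free ammonium ylide over five centres, the ylide carbon taking the beta hydrogen, giving an alkene and a tertiary amine.

What stands on the left? It is one molecule, `[CH3:7][CH2:1][N+:9](C)(C)[CH-:2]CC(=O)OC`, with no net charge and two formal charges: a minus on C2 and a plus on N9. C2 carries one hydrogen in this drawing, and a methylene group links it to the methyl ester.

Where do the reacting hydrogen and the departing carbons sit? C1 and C7 make up the ethyl group on N9, with C1 as its methylene carbon and C7 as its methyl carbon. H7 is one of the three hydrogens on C7. Read along the drawn bonds, the centres of the step are C2, N9, C1, C7 and H7.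

What stands on the right? There are two molecules. One is ethene, `[CH2:7]=[CH2:1]`, built from C7 and C1, each with two hydrogens. The other is `COC(=O)CCN(C)C`, a methyl ester whose chain ends in a dimethylamino group.

What has become of the formal charges? Neither molecule on the right carries one. In the amine, N9 is a neutral tertiary nitrogen, and C2 is a neutral methylene carbon.

The level is B3LYP-D3(BJ)/def2-SVP in the gas phase, for geometries and harmonic frequencies too; the class is one in which one molecule becomes two; both reaction energies are differences between the separate, relaxed molecules of the two sides, product side less reactant side.

This step has an electronic reaction energy of -33.0 kcal/mol; with zero-point energy it stands at -36.8 kcal/mol: a correction of -3.8 kcal/mol.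

Every vibration keeps some energy even at absolute zero, its zero-point energy; two molecules made from one have fewer vibrations together than the one had.

Over 8,144 computed steps of every class in which one molecule becomes two (up to 24 non-hydrogen atoms), -3.8 kcal/mol is the median correction, and from -5.0 kcal/mol to -2.4 kcal/mol lie four in five; for any such step of a class not counted here: take 3.8 kcal/mol off its electronic reaction energy; margin 1.4 kcal/mol.

The 34 steps counted for this class have their median correction at -3.4 kcal/mol, and four in five of the corrections lie between -3.7 kcal/mol and -3.0 kcal/mol; the step told here stands under that range.

For a further step of the class: take 3.4 kcal/mol off its electronic reaction energy to obtain the one with zero-point energy; margin 0.4 kcal/mol, as far as that range reaches from the median; what the margin covers is the correction's spread, not the error of a reaction energy.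

On this step the rule by the count of molecules gives -36.8 kcal/mol, which is the computed value to the tenth.

With the class's median instead, -33.0 kcal/mol less 3.4 kcal/mol makes -36.4 kcal/mol, 0.4 kcal/mol away from the computed -36.8 kcal/mol, inside the class's margin of 0.4 kcal/mol; of the two the rule by the count of molecules lands nearer; since the class's margin is the longer side of the class's range, a step beyond the end nearer the median can still lie inside that margin.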